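Start with the drawing and look at what sits on each reacting atom. The reaction is `[CH:9]#[N+:4][NH-:8].CN(Cc1ccccc1)[C:2]#[N:3]>>CN(Cc1ccccc1)[c:2]1[nH:8][n:4][cH:9][n:3]1`. On the left you meet a chain of three heavy atoms, C9, N4 and N8. C9 carries one hydrogen and a triple bond to N4. N4 bears the plus sign as drawn, and N8 bears the minus sign and one hydrogen. In the other partner, C2 has a triple bond to N3, and next to C2 stands an amino nitrogen that holds a methyl group and a benzyl group. N3 carries nothing else, so the cyano group ends there.

As drawn, from left to right, this step is a 1,3-dipolar cycloaddition of a nitrile imine to a nitrile.

On the right of the arrow stands a ring of five atoms. Going round it, you meet C2, N8, N4, C9 and N3. The amino nitrogen stays on C2, and the hydrogen stays on N8. Two bonds form, C9-N3 and N8-C2, and the ring needs both. Two matters stay open as you read this: where the transition state lies, and in what sequence the two new bonds change. You can follow both from the reactant end onward.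

You need two conventions for the numbers to come. Here, energies are given in electronic energy at B3LYP-D3(BJ)/def2-SVP in the gas phase, unless something else is named, and a barrier is counted from the complex of the two partners. Also, charges are IAO charges and bond orders are Wiberg bond orders in the IAO basis.

Where does the transition state lie? The transition state lies at 18% of the stretch of the path in which the bonds change. Now keep your eye on C9-N3 and N8-C2 at that point: 18% into the stretch of the path in which the bonds change, the electronic energy at B3LYP-D3(BJ)/def2-SVP in the gas phase stands at 12.7 kcal/mol above the complex of the two partners; C9-N3 is 1.94 Å long (bond order 0.37), N8-C2 is 2.73 Å long (0.09).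

How high is that climb? The calculation gives a barrier of 12.7 kcal/mol in electronic energy above the complex of the two partners at B3LYP-D3(BJ)/def2-SVP in the gas phase. Beside it stands a barrier of 14.6 kcal/mol in electronic energy above the complex of the two partners at ωB97M-V/def2-TZVP//B3LYP-D3(BJ)/def2-SVP in the gas phase.

Do the two new bonds change together, or one after the other? Along the path C9-N3 changes before N8-C2. C9-N3 reaches half of its change at 29% of the stretch of the path in which the bonds change, and N8-C2 reaches half of its change at 71% of that stretch. Along the path the bonds change in one stage.

Then look again at C9-N3 and N8-C2 on the other side of the transition state. 98% into the stretch of the path in which the bonds change, the electronic energy at B3LYP-D3(BJ)/def2-SVP in the gas phase stands at 63.1 kcal/mol below the complex of the two partners; C9-N3 is 1.37 Å long (bond order 1.26), N8-C2 is 1.49 Å long (1.11). Mind you, the point at 98% of that stretch is not the path's end: its energy stands 14.9 kcal/mol above the minimum at the product end of the path. For the whole step the calculation finds a reaction energy of -78.0 kcal/mol in electronic energy between the minima at the two ends of the path at B3LYP-D3(BJ)/def2-SVP in the gas phase.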